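What happens in the step `C(C(F)(F)F)O[C@:5]([C@@H]1Nc2cc(cc(Cl)c2S(=O)(=O)N1c1ccccc1)Cl)([NH+:2]1CCCC1)[O-:4].[c:8]1(cccc[nH:7]1)=[O:6]>>c1c(cccc1)N1S(c2c(Cl)cc(Cl)cc2N[C@H]1[C@:5](OCC(F)(F)F)([OH:4])[N:2]1CCCC1)(=O)=O.c1[n:7][c:8](ccc1)[OH:6]`, and how high is its barrier?

In the substrate, C5 carries four groups: the negatively charged oxygen O4, a trifluoroethoxy group, the positively charged ring nitrogen N2 and a carbon of the sulfonyl-containing ring. N2 bears H2. In the pyridone, the ring nitrogen N7 bears H7, and its neighbour C8 bears the carbonyl oxygen O6. Two bonds must form, O4-H7 and H2-O6, and two must break, N2-H2 and N7-H7. In the product, O4 carries the former H7, N2 is neutral, and the former pyridone has the former H2 on O6 and no hydrogen on N7.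

The change drawn is a proton relay through 2-pyridone which converts a zwitterionic tetrahedral adduct into the neutral form.

The forecaster reasoned that only the pyridone could stabilise the separated charges of the substrate. It expected neutralisation to be strongly favourable and the barrier to be low. The forecaster argued as well that the partners would be pre-organised. The alkoxide oxygen should be the strongest base present, and the pyridone hydrogen should be fairly acidic, so H7 should move first. The neutral carbonyl oxygen should accept H2 less eagerly, with negative charge needed on the pyridone. The forecaster pictured H7 largely on O4 in the transition structure. The forecaster judged that H2 would sit nearer N2 or roughly between N2 and O6.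

For the two breaking bonds, the calculation finds N2-H2 measuring 1.04 Å at the reactant end of the path and N7-H7 at 1.05 Å at the path's reactant end. The optimised saddle structure shows lengths of 1.16 Å for O4-H7 and 1.40 Å for H2-O6 and 1.13 Å for N2-H2 and 1.33 Å for N7-H7 at the saddle. The guess of 1.15 Å for O4-H7 is 0.01 Å shorter than the calculated value. Turning to O6, the guess of 1.35 Å for H2-O6 is 0.05 Å shorter than the calculated value. As a yardstick for the forming bonds, the computed structures give O4-H7 measuring 0.99 Å in the path's last minimum and H2-O6 at 1.00 Å at the path's product end.

How far has each bond changed? GFN2-xTB supplied the Wiberg bond orders. Around H7 the calculation gives a bond order of 0.49 for O4-H7 at the transition state and a bond order of 0.38 for N7-H7. Around H2 stand a bond order of 0.26 for H2-O6 and a bond order of 0.63 for N2-H2. The bonds between heavy atoms carry a bond order of 1.15 for O4-C5, a bond order of 0.83 for C5-N2 and a bond order of 1.35 for O6-C8.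

That leaves the energies. Counting starts at the reactant-side minimum, with gas-phase electronic energy, unless noted; at the reactant end the molecules form a single complex. The coordinates and energies were obtained with a neural network potential named OrbMol v2. The height of the step comes out as a barrier of 4.7 kcal/mol. The blind guess of 3.0 kcal/mol for the barrier lies 1.7 kcal/mol under the calculated value. The balance of the step is a -2.5 kcal/mol reaction energy between the two end minima, where the products lie together as one complex. At this level, and measured between these complexes, neutralisation is less favourable than the forecaster expected. The path began from a single starting conformer. The potential imitates ωB97M-V/def2-TZVPD. A fit to DFT on like steps lowered the energy of the saddle point by three tenths of a kcal/mol.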